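Which bonds have to be made and broken in `Brc1ccc([CH2:1][OH:4])cc1.CC(C)[CH:9]=[O:5]>>Brc1ccc([CH:1]=[O:4])cc1.CC(C)[CH2:9][OH:5]`?

The step drawn here, read from left to right, is an uncatalysed transfer of two hydrogens from an alcohol to a carbonyl group. Two bonds break, H1-C1 and O4-H4, and two bonds form, H1-C9 and H4-O5.

What does the alcohol bring to the step? The alcohol is `[OH:4][CH2:1]c1ccc(Br)cc1`. Its benzene ring carries a bromine atom and, para to that atom, the carbon C1. C1 bears the ring, O4, H1 and one further hydrogen, and O4 bears H4. Of the two hydrogens on C1, only H1 takes part in a bond that changes.

What does the carbonyl partner bring? The partner is the aldehyde `CC(C)[CH:9]=[O:5]`. C9 bears an isopropyl group and one hydrogen, and it is joined to O5 by a double bond. O5 carries no hydrogen in this structure. Only these two neutral molecules are drawn on the left, and no atom in them has a formal charge.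

What becomes of the two carbon-oxygen bonds? Neither of them breaks. C1-O4 rises to a double bond. C9-O5 drops to a single bond.

What is new on the right? One product is the aldehyde `[O:4]=[CH:1]c1ccc(Br)cc1`, in which C1 now bears the ring, one hydrogen and a doubly bonded O4. The other is the primary alcohol `CC(C)[CH2:9][OH:5]`, in which C9 now bears two hydrogens, the former H1 among them, and O5 bears the former H4. The bromine atom, the benzene ring and the isopropyl group stand as they stood on the left.

Gas phase, electronic energies, barriers from the separated molecules; the geometries come from B3LYP-D3(BJ)/def2-SVP. At B3LYP-D3(BJ)/def2-SVP this step's barrier is 16.3 kcal/mol, at ωB97M-V/def2-TZVP 25.4 kcal/mol: a move by +9.1 kcal/mol. Its class, 38 steps computed alike, has a median of +9.0 kcal/mol for that change, with eight of ten from +8.6 kcal/mol to +10.0 kcal/mol: this step lies inside that span. In eight of ten or more of these steps the class's median, added to the barrier at B3LYP-D3(BJ)/def2-SVP, gave the barrier at ωB97M-V/def2-TZVP to within 1.0 kcal/mol: on a next step of the class computed alike allow for that much. For this step too the sum came within the allowance: 25.3 kcal/mol, 0.1 kcal/mol from its barrier at ωB97M-V/def2-TZVP.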